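In the reaction `C/[N:7]=[CH:5]/[CH:4]=[CH:2]\[O:8][C:3](=O)c1ccc(Br)cc1>>C[N:7](/[CH:5]=[CH:4]\[CH:2]=[O:8])[C:3](=O)c1ccc(Br)cc1`, which bonds are new on the product side, which are gone, and what sits at the reacting atoms?

On the reactant side, N7 carries a methyl group, O8 is bonded to C2, and C3 is a carbonyl carbon that bears a phenyl ring with bromine para to C3. As drawn, from left to right, this step is a 1,5-shift of an acyl group from oxygen to nitrogen.

The reactant is an open chain running from N7 through C5, C4 and C2 to O8. N7 is doubly bonded to C5 as an imine, and C4 is doubly bonded to C2. Each of C5, C4 and C2 bears one hydrogen. The imine double bond is drawn trans, with the methyl group and C4 on opposite sides. The double bond between C4 and C2 is drawn cis, with C5 and O8 on the same side. O8 is the single-bonded oxygen of an ester, joining C2 to C3.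

The product is an amide at one end of the chain and an aldehyde at the other. N7 is bonded to three carbons: the methyl carbon, C5 and C3. C2 is the aldehyde carbon, doubly bonded to O8. The double bond between C5 and C4 is drawn cis, with N7 and C2 on the same side.

N7-C3 forms and O8-C3 breaks: C3 passes from O8 to N7. C5-C4 rises to a double bond, and C2-O8 rises to a double bond. N7-C5 drops to a single bond, and C4-C2 drops to a single bond.

A reaction energy is the difference between the reactant and the product, each at its lowest located minimum; the geometries come from B3LYP-D3(BJ)/def2-SVP and stay the same at both levels; the energies are electronic, in the gas phase. At B3LYP-D3(BJ)/def2-SVP this step's reaction energy is -4.6 kcal/mol; at ωB97M-V/def2-TZVP it is -2.2 kcal/mol: a shift of +2.4 kcal/mol. Over 156 counted steps of this class, the median shift is +2.6 kcal/mol, with eight of ten between +0.7 kcal/mol and +3.4 kcal/mol; this step, one of those counted, lies inside that span. For a further step of this class, its reaction energy at B3LYP-D3(BJ)/def2-SVP plus 2.6 kcal/mol stands for the one at ωB97M-V/def2-TZVP; the margin is 1.9 kcal/mol, that span's farthest reach from its median; the margin is on the shift between the two levels alone, not on how accurate either level is. Applied to this step, the rule turns -4.6 kcal/mol into -2.0 kcal/mol (plus 2.6 kcal/mol); the value computed at ωB97M-V/def2-TZVP is -2.2 kcal/mol, 0.2 kcal/mol away, inside the margin.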